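Let us start with what sits on the reacting atoms. In the furan `CS[c:4]1[cH:5][cH:3][cH:6]o1` the methylthio group stands on C4, next to the ring oxygen, while C6 on the other side of that oxygen carries only hydrogen. In the enal `[CH2:2]=[CH:1]C=O` the aldehyde group sits on C1, and C2 is the methylene end. As drawn, C4-C2 forms and C6-C1 forms, and the ring oxygen ends up as a bridge in `CS[C@@]12C=C[C@@H](O1)[C@@H](C=O)C2`. At the saddle point the reacting atoms make a ring of six atoms, exo, with the enal s-cis.

The forecaster reasoned that the sulfur group would push electron density toward C6. It reasoned that C6 would rather reach for C2, so that the pairing drawn here should cost extra. The forecaster thought that the sulfur group should still help the furan somewhat. For the reaction energy, the forecaster argued that two new single bonds should pay well, but that the furan ring's lost stabilisation and the bridged product should take back part of it.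

Now we need an energy, and a convention for it: energies are given in electronic energy at ωB97M-V/def2-TZVP//B3LYP-D3(BJ)/def2-SVP in the gas phase, unless something else is named, and a barrier is counted from the separated molecules. For the climb to the saddle point the calculation finds a barrier of 19.0 kcal/mol in electronic energy above the separated molecules at ωB97M-V/def2-TZVP//B3LYP-D3(BJ)/def2-SVP in the gas phase. On this height, the blind forecast of 19.5 kcal/mol for the barrier in electronic energy above the separated molecules at ωB97M-V/def2-TZVP//B3LYP-D3(BJ)/def2-SVP in the gas phase was 0.5 kcal/mol too high, which counts as a hit. Across the whole step we get a -13.8 kcal/mol reaction energy in electronic energy between the separate, relaxed molecules of the two sides at ωB97M-V/def2-TZVP//B3LYP-D3(BJ)/def2-SVP in the gas phase. The blind forecast of -13.0 kcal/mol for the reaction energy in electronic energy between the separate, relaxed molecules of the two sides at ωB97M-V/def2-TZVP//B3LYP-D3(BJ)/def2-SVP in the gas phase was 0.8 kcal/mol too high, which counts as a hit.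

Next we walk through the kinds of energy. With the vibrations at rest included, we write a barrier of 20.7 kcal/mol in electronic energy with zero-point energy above the separated molecules at ωB97M-V/def2-TZVP//B3LYP-D3(BJ)/def2-SVP in the gas phase. The thermal step comes next, and going from electronic energy to enthalpy at B3LYP-D3(BJ)/def2-SVP in the gas phase moves the barrier, counted from the separated molecules, by 0.8 kcal/mol, which counts as about the same. The free energy of activation is the free-energy difference between the saddle point and the chosen starting point, thermal and entropic terms included. For our pair that is a barrier of 34.4 kcal/mol in free energy (harmonic, 1 atm) above the separated molecules at ωB97M-V/def2-TZVP//B3LYP-D3(BJ)/def2-SVP in the gas phase. Treating the soft vibrations differently leaves us with a barrier of 34.4 kcal/mol in free energy (low modes after Grimme, 1 atm) above the separated molecules at ωB97M-V/def2-TZVP//B3LYP-D3(BJ)/def2-SVP in the gas phase. With the other standard state we have a barrier of 32.5 kcal/mol in free energy (harmonic, 1 M) above the separated molecules at ωB97M-V/def2-TZVP//B3LYP-D3(BJ)/def2-SVP in the gas phase.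

From where do we count? The two partners can meet in a complex, and that zero gives a barrier of 21.3 kcal/mol in electronic energy above the complex of the two partners at ωB97M-V/def2-TZVP//B3LYP-D3(BJ)/def2-SVP in the gas phase.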